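I start with what the forecaster could see. It could see the structures and the bonds that change. It could see the level and the medium. It could see no number of the calculation.

The step on the page: `Fc1ccc([N:5]=[N+:3]=[N-:6])cc1.C/[CH:2]=[CH:4]/CC#N>>C[C@@H:2]1[N:5](c2ccc(F)cc2)[N:3]=[N:6][C@H:4]1CC#N`. The step drawn here, read from left to right, is a 1,3-dipolar cycloaddition of an azide to an alkene. Partner A is `[N-:6]=[N+:3]=[N:5]c1ccc(F)cc1`, which bears N3, N5 and N6, and partner B is `C/[CH:2]=[CH:4]/CC#N`, which bears C2 and C4.

I read the atoms one by one. N5 carries the fluorinated aryl ring. N3 stands between N5 and N6. C2 carries the methyl group. C4 carries the cyanomethyl group. Two bonds form: N5-C2 and N6-C4. C2-C4 drops to a single bond, and N5-N3 drops to a single bond. The product holds a five-membered ring.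

Now the forecaster's line of thought, in brief. The forecaster reasoned that the cyano group would be insulated from the double bond by one saturated carbon. It judged that the fluorine would change the azide very little. It expected no strong frontier-orbital match and a sluggish step. The forecaster reasoned that N5 would be the more nucleophilic end of the azide and N6 the more electrophilic one. It expected the methyl group to enrich C2 slightly and the cyanomethyl group to deplete C4 slightly, a polarity that is probably mistaken, since a methyl group pushes π density onto the far carbon, here C4. It concluded that N6-C4 should be the shorter forming bond at the saddle point and N5-C2 the longer one. It expected both bonds to be still distant from their final lengths. It concluded that the transition state would be central.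

Now the calculation, one item at a time. The path runs in one stage. The saddle point carries a single imaginary frequency of 376i cm-1. N5-C2 makes up 38% of the stretching of the two forming bonds in the imaginary mode, and N6-C4 makes up 62% of the stretching of the two forming bonds in the imaginary mode.

I take the forming bonds one at a time. The optimised structure has N5-C2 at 2.18 Å at the transition state. The forecast of 2.25 Å for N5-C2 came out 0.07 Å too long, which counts as a hit.

The second forming bond is next. Here the structure has N6-C4 at 2.12 Å. The forecast of 2.15 Å for N6-C4 came out 0.03 Å too long, which counts as a hit.

For scale, the path ends with N5-C2 at 1.47 Å at the product end of the path and N6-C4 at 1.48 Å.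

How far have the bonds come? I need a definition of the terms here: charges are IAO charges and bond orders are Wiberg bond orders in the IAO basis, at B3LYP-D3(BJ)/def2-SVP. At the saddle point, the bond order of N5-C2 at the transition state, 0.30, is smaller than that of N6-C4, 0.37. Inside the reacting molecules I find N5-N3 with a bond order of 1.40 at the transition state, C2-C4 with a bond order of 1.51 and N6-N3 with a bond order of 2.07. N5-C2 has made 32% of its change in bond order, and N6-C4 has made 38% of its change in bond order. On average the two forming bonds stand at 35% of their change in bond order. The structure also has a synchronicity of 0.92 at the transition state. The blind forecast that the transition state would be central does not hold: the saddle point is early.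

Energy comes next. The level is ωB97M-V/def2-TZVP//B3LYP-D3(BJ)/def2-SVP in the gas phase, the energies are given in electronic energy and a barrier is counted from the complex of the two partners, unless something else is named.

What does it cost to bend the two molecules into shape? The electronic distortion energy of partner A at B3LYP-D3(BJ)/def2-SVP in the gas phase, 22.5 kcal/mol, is larger than that of partner B, 8.3 kcal/mol. Against that stands an electronic interaction energy of -17.8 kcal/mol between the two distorted partners at the transition state at B3LYP-D3(BJ)/def2-SVP in the gas phase.

I check the orbitals as well. Of the two pairings, the gap from the HOMO of partner B to the LUMO of partner A at B3LYP-D3(BJ)/def2-SVP, 6.1 eV, is smaller than the gap from the HOMO of partner A to the LUMO of partner B at B3LYP-D3(BJ)/def2-SVP, 6.4 eV.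

Now the whole path. From one end to the other I get a -25.0 kcal/mol reaction energy at ωB97M-V/def2-TZVP//B3LYP-D3(BJ)/def2-SVP in the gas phase, in electronic energy, between the minima at the two ends of the path.

That leaves the climb itself. Level after level on the same structures (the saddle point and the minima on both sides, from B3LYP-D3(BJ)/def2-SVP), the barrier in electronic energy above the complex of the two partners in the gas phase reads 20.0 kcal/mol at B3LYP-D3(BJ)/def2-SVP, 25.1 kcal/mol at M06-2X/6-311+G(d,p), 19.6 kcal/mol at PBE0-D3(BJ)/def2-SVP, 21.5 kcal/mol at PBE0-D3(BJ)/def2-TZVP and 25.0 kcal/mol at ωB97M-V/def2-TZVP. The blind forecast of 22.0 kcal/mol for the barrier in electronic energy above the complex of the two partners at ωB97M-V/def2-TZVP//B3LYP-D3(BJ)/def2-SVP in the gas phase came out 3.0 kcal/mol too low.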